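On seeing the structures, the first thought goes to the two hydrogens that change partners: `Fc1ccccc1[CH2:6][OH:5].COC[CH:9]=[O:3]>>Fc1ccccc1[CH:6]=[O:5].COC[CH2:9][OH:3]`. The step drawn here, read from left to right, is an uncatalysed transfer of two hydrogens from an alcohol to a carbonyl group. Partner A is `[OH:5][CH2:6]c1ccccc1F`, which bears O5, C6, H6 and H5, and partner B is `COC[CH:9]=[O:3]`, which bears O3 and C9.

What is bonded to what? In partner A, C6 stands on a ring with a fluorine on the neighbouring ring carbon, and it carries H6 and O5, which in turn carries H5. In partner B, C9 is joined to O3 by a double bond and to a methylene group that leads on to a methoxy group. Two bonds form, H6-C9 and H5-O3, and two break, H6-C6 and O5-H5. C6-O5 rises to a double bond, and C9-O3 drops to a single bond.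

How high should the climb be? The forecaster pictured H6 moving with its electron pair from C6 to C9, while H5 would pass from O5 to O3 in one concerted relay. The forecaster argued that the move of H6 would be the hard part, since the carbonyl pi bond would have to break while H6-C6 loosened, with no metal or strong base to polarize the system. The aryl ring on C6 should help a little, the ortho fluorine should oppose that slightly, and the methoxy group should make C9 a somewhat better acceptor. From these weights the forecaster inferred a figure for the barrier.

Where should the saddle point sit? The forecaster judged the exchange of a benzylic alcohol and an aliphatic aldehyde for a conjugated aryl aldehyde and an aliphatic alcohol to be mildly downhill. It reasoned that the transition state should then sit midway.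

What should the changing bonds look like there? The forecaster expected the forming H6-C9 bond to be still stretched at that point. It reasoned that the proton transfer should run somewhat ahead. The forecaster guessed a length for O5-H5 on that footing, as it had for H6-C9.

What kind of path does the calculation trace? The path has a single stage, and the saddle point carries a single imaginary frequency of 1477i cm-1. Of the stretching of the four forming and breaking bonds in the imaginary mode, H5-O3 makes up 31%.

How high is the climb? What follows is electronic energy at ωB97M-V/def2-TZVP on geometries from B3LYP-D3(BJ)/def2-SVP in the gas phase, with each barrier counted from the separated molecules, wherever nothing else is named. One figure from the calculation is a barrier that comes to 12.6 kcal/mol in electronic energy above the separated molecules at B3LYP-D3(BJ)/def2-SVP in the gas phase. The other is a barrier that comes to 22.3 kcal/mol in electronic energy above the separated molecules at ωB97M-V/def2-TZVP//B3LYP-D3(BJ)/def2-SVP in the gas phase. The blind forecast of 34.0 kcal/mol for the barrier in electronic energy above the separated molecules at ωB97M-V/def2-TZVP//B3LYP-D3(BJ)/def2-SVP in the gas phase proved 11.7 kcal/mol too high.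

Where does the step end? Across the whole step the calculation has a reaction energy of -5.8 kcal/mol in electronic energy between the separate, relaxed molecules of the two sides at ωB97M-V/def2-TZVP//B3LYP-D3(BJ)/def2-SVP in the gas phase.

What do the partners pay to reach the shape of the saddle point? The electronic distortion energy of partner B at B3LYP-D3(BJ)/def2-SVP in the gas phase, 14.4 kcal/mol, is smaller than that of partner A, 43.8 kcal/mol. Next comes an electronic interaction energy of -45.7 kcal/mol between the two distorted partners at the transition state at B3LYP-D3(BJ)/def2-SVP in the gas phase.

Which way does electron density go on the way up? The charges are IAO charges and the bond orders are of Wiberg's kind, in the IAO basis, at B3LYP-D3(BJ)/def2-SVP. Partner A has given up 0.22 e of charge at the transition state, and partner B has taken up 0.22 e of charge at the transition state. On the orbital side, the gap from the HOMO of partner B to the LUMO of partner A at B3LYP-D3(BJ)/def2-SVP, 6.5 eV, is larger than the gap from the HOMO of partner A to the LUMO of partner B at B3LYP-D3(BJ)/def2-SVP, 6.0 eV.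

How long are the changing bonds at the saddle point? At the receiving carbon the optimised structure has H6-C9 measuring 1.33 Å at the transition state. The forecast of 1.40 Å for H6-C9 proved 0.07 Å too long, which counts as a hit. The hydroxyl group of partner A starts with O5-H5 measuring 0.97 Å at the reactant end of the path and arrives at O5-H5 measuring 1.17 Å at the transition state. The forecast of 1.20 Å for O5-H5 proved 0.03 Å too long, which counts as a hit. The two remaining bonds come to H6-C6 measuring 1.36 Å and H5-O3 measuring 1.22 Å.

How far has the whole change come at that point? The forming pair carry an H6-C9 bond order of 0.46 and an H5-O3 bond order of 0.41. Between the heavy atoms the calculation finds a C6-O5 bond order of 1.28 and a C9-O3 bond order of 1.32. For the breaking pair, the bond order of H6-C6 at the transition state, 0.45, and that of O5-H5, 0.46, are about the same. Along the path H6-C6 and O5-H5 change together. On average the four forming and breaking bonds stand at 48% of their change in bond order at the transition state. The blind forecast that the transition state would be central holds: the saddle point is central.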